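In `C/[CH:2]=[N+:4](/C)[O-:9].C/[N:3]=[CH:7]/CC(F)(F)F>>C[C@H:2]1[N:4](C)[O:9][C@H:7](CC(F)(F)F)[N:3]1C`, the bonds to be made are C2-N3 and O9-C7. As drawn, from left to right, this step is a 1,3-dipolar cycloaddition of a nitrone to an imine.

What does the nitrone bring to these bonds? The nitrone `C/[CH:2]=[N+:4](/C)[O-:9]` offers a chain of three atoms: C2, N4 and O9. C2 bears one hydrogen and a methyl group, and a double bond joins it to N4. N4 bears a second methyl group and the formal positive charge. O9 is bonded to N4 alone and bears the formal negative charge.

What does the imine bring? The imine `C/[N:3]=[CH:7]/CC(F)(F)F` offers a pair of atoms, N3 and C7, joined by a double bond, and it carries no formal charge. N3 bears a methyl group. C7 bears one hydrogen and a methylene carbon, and that methylene carbon carries the trifluoromethyl group.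

Which atom of one molecule goes to which atom of the other? C2 of the nitrone bonds to N3 of the imine, and O9 of the nitrone bonds to C7 of the imine.

What becomes of the two double bonds? C2-N4 drops to a single bond, and N3-C7 drops to a single bond. The bonds to the three methyl groups and to the methylene carbon stay as drawn.

What is new in the product `C[C@H:2]1[N:4](C)[O:9][C@H:7](CC(F)(F)F)[N:3]1C`? It has a five-membered ring of C2, N4, O9, C7 and N3, and it carries no formal charges. C2 and C7 are now stereocentres, each drawn with a defined configuration.

What shape does the transition state have? It is exo, and at the saddle point the reacting atoms form a ring of five atoms.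

Gas phase, electronic energies, barriers from the separated molecules; the geometries come from B3LYP-D3(BJ)/def2-SVP. 19.7 kcal/mol at M06-2X/def2-TZVP, 19.0 kcal/mol at ωB97M-V/def2-TZVP: this step's barrier moves by -0.7 kcal/mol between the two. The class's own record, 56 steps computed alike: a median move of -0.7 kcal/mol, eight of ten from -1.1 kcal/mol to -0.2 kcal/mol: this step lies inside that span. What to allow for on a next step of this class computed alike: 0.5 kcal/mol around the barrier at M06-2X/def2-TZVP with the class's median added, as in eight of ten or more of these steps. For this step the sum is 19.0 kcal/mol and the barrier at ωB97M-V/def2-TZVP 19.0 kcal/mol: 0.0 kcal/mol apart, within the allowance; taken as it is, the barrier at M06-2X/def2-TZVP misses that at ωB97M-V/def2-TZVP by 0.7 kcal/mol; this step is one of the 56 steps counted.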